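Given `C[N:8](C)/[C:9](O)=[C:1](/N)[C:5]#N>>C[N:8](C)[C:5]#N.N[C:1]#[C:9]O`, with N8-C5 to make and C1-C5 and N8-C9 to break, what is this step, and what margin belongs on the barrier of a further step of its class?

The class of this step gathers steps that start from one molecule, drawn from a public data set and recomputed at one level, in each of which, as here, a carbon-nitrogen bond forms, a carbon-carbon bond breaks, a carbon-nitrogen bond breaks and a carbon-carbon double bond becomes a triple bond. The sorting looks at the changing bonds and at which of them share an atom, at nothing beyond in the molecule; the members hold up to 10 non-hydrogen atoms.

The reactant `C[N:8](C)/[C:9](O)=[C:1](/N)[C:5]#N` is an open-chain molecule built on the carbon-carbon double bond between C9 and C1. C9 carries the dimethylamino nitrogen N8 and a hydroxyl group. C1 carries an amino group and the cyano group, whose carbon is C5. As drawn, N8 and C5 stand on the same side of that double bond, linked to one another only through C9 and C1. The new bond N8-C5 joins the dimethylamino nitrogen to the cyano carbon. C1-C5 breaks, which takes the cyano group off C1, and N8-C9 breaks, which takes the dimethylamino group off C9. C9-C1 rises to a triple bond. At the saddle point, N8, C9, C1 and C5 form a ring of four atoms. The step gives two molecules: `C[N:8](C)[C:5]#N`, dimethylcyanamide, in which N8 now bears the cyano group, and `N[C:1]#[C:9]O`, an alkyne with the amino group on C1 and the hydroxyl group on C9.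

Both barriers count from the minimum at the reactant end of the path, at B3LYP-D3(BJ)/def2-SVP, with geometries and harmonic frequencies of that level, as an ideal gas at 298.15 K and 1 atm; in this class one molecule passes through the saddle point. A Gibbs free energy of activation adds to the electronic barrier the changes in zero-point energy, thermal enthalpy and, times minus the temperature, entropy. This step's barrier: 86.5 kcal/mol in electronic energy, 84.4 kcal/mol in free energy; the correction is -2.1 kcal/mol. -2.6 kcal/mol is the median correction over 50 of the class's steps, and -4.0 kcal/mol to -1.3 kcal/mol holds four in five of them; the step told here lies inside that range. Taking 2.6 kcal/mol off the electronic barrier of each of these steps gave the one in free energy to within 1.4 kcal/mol in at least four cases in five: the margin to keep. Applied here the rule yields 83.9 kcal/mol, the calculation 84.4 kcal/mol; that leaves 0.5 kcal/mol, which is inside the margin. With the geometries unchanged, a better level, ωB97M-V/def2-TZVP, gives this step an electronic barrier of 93.9 kcal/mol.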